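Which bonds have to be made and broken in `COC(OC)[CH2:6][CH2:5][S@:7](C)=[O:3]>>COC(OC)[CH:6]=[CH2:5].C[S:7][OH:3]`? You make one, H6-O3, and you break two, H6-C6 and C5-S7. The step drawn here, read from left to right, is a sulfoxide syn elimination. What do you have on the left? The reactant `COC([CH2:6][CH2:5][S@:7](C)=[O:3])OC` is a single molecule, a sulfoxide: S7 carries O3, a methyl group and the chain carbon C5, and it is a stereocentre as drawn. Along the chain, C5 is a methylene carbon bonded to C6, another methylene carbon, and C6 is bonded to an acetal carbon bearing one hydrogen and two methoxy groups. Where does H6 start? It is one of the two hydrogens on C6, and it passes to O3. And on the right? You have two molecules. One of them, `[CH2:5]=[CH:6]C(OC)OC`, is an alkene that bears the acetal carbon: C6-C5 rises to a double bond, with C5 as the methylene end and C6 bearing one hydrogen. The other, `C[S:7][OH:3]`, is methanesulfenic acid: S7 is bonded to a methyl group and to O3, S7-O3 drops to a single bond, and O3 bears the former H6. The geometries come from B3LYP-D3(BJ)/def2-SVP and stay the same at both levels; reaction energies are differences between the separate, relaxed molecules of the two sides; all energies are electronic energies in the gas phase. For this step the calculation gives a reaction energy of 14.9 kcal/mol at B3LYP-D3(BJ)/def2-SVP and of 20.6 kcal/mol at ωB97M-V/def2-TZVP; that is a shift of +5.7 kcal/mol. In this class, with 87 steps counted, the same change of level shifts the reaction energy by +6.2 kcal/mol in the median, by +4.6 kcal/mol to +7.3 kcal/mol in eight of ten; this step, one of those counted, lies inside that span. Given a further step of the class, the estimate of the reaction energy at ωB97M-V/def2-TZVP is the value at B3LYP-D3(BJ)/def2-SVP plus 6.2 kcal/mol, allowing 1.6 kcal/mol, as far as that span reaches from the median; such a margin covers the move from one level to the other and says nothing of the error left at the second. For this step the rule yields 14.9 kcal/mol plus 6.2 kcal/mol, that is 21.1 kcal/mol; at ωB97M-V/def2-TZVP the calculation gives 20.6 kcal/mol; the difference, 0.5 kcal/mol, is inside the margin.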